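What do we mean by the barrier of this step, and how high is it?

Let us begin with the drawing: `CO[c:7]1[cH:2][cH:8]o[cH:4]1.CC(C)OC[CH:1]=[O:3]>>CO[C:7]1=[CH:2][C@H:8]2O[C@@H:4]1[C@@H:1](COC(C)C)[O:3]2`. In the five-membered ring of `CO[c:7]1[cH:2][cH:8]o[cH:4]1`, C4 and C8 both flank the ring oxygen. C4 stands next to C7, which carries the methoxy group, and C8 stands next to C2, which bears only hydrogen. In `CC(C)OC[CH:1]=[O:3]`, the carbonyl carbon C1 carries the isopropoxymethyl arm, and O3 is its oxygen. Reading across the arrow, C4-C1 and C8-O3 form. C7-C2 rises to a double bond, while C1-O3 drops to a single bond.

As drawn, from left to right, this step is a hetero-Diels-Alder reaction of a diene with a heterodienophile.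

What could one say from the structures alone? The forecaster reasoned that the ring would have to give up its stabilisation on the way to the saddle point. It also reasoned that an aldehyde carbonyl would be a poor partner for the ring. The methoxy group on C7 should help by raising the electron density of the ring. For the overall change, the forecaster reasoned that the two new bonds would be worth more than the lost double bonds. It expected the lost ring stabilisation and the bridged core to take back much of that gain. The forecaster concluded that the step would be mildly exothermic.

Before any number, we have to fix what is being counted. The setting, unless another is named: electronic energy, ωB97M-V/def2-TZVP//B3LYP-D3(BJ)/def2-SVP, the gas phase, with a barrier measured from the separated molecules.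

This step then has a barrier that comes to 16.2 kcal/mol above the separated molecules, in electronic energy at ωB97M-V/def2-TZVP//B3LYP-D3(BJ)/def2-SVP in the gas phase. As to the climb, the blind forecast of 26.0 kcal/mol for the barrier in electronic energy above the separated molecules at ωB97M-V/def2-TZVP//B3LYP-D3(BJ)/def2-SVP in the gas phase proved 9.8 kcal/mol too high.

Now keep the geometries and change the method of the energy. The barrier in electronic energy above the separated molecules in the gas phase, always with the saddle point and the minima on both sides as optimised at B3LYP-D3(BJ)/def2-SVP, comes to 13.6 kcal/mol at B3LYP-D3(BJ)/def2-SVP, 12.4 kcal/mol at B3LYP-D3(BJ)/6-31G(d), 10.1 kcal/mol at PBE0-D3(BJ)/def2-SVP, 18.6 kcal/mol at ωB97X-D/def2-TZVP and 16.2 kcal/mol at ωB97M-V/def2-TZVP.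

Next, compare each method with the level that built the geometries. From B3LYP-D3(BJ)/def2-SVP to B3LYP-D3(BJ)/6-31G(d)//B3LYP-D3(BJ)/def2-SVP the barrier, counted from the separated molecules, falls by 1.2 kcal/mol; both barriers are in electronic energy in the gas phase. Another functional on the same basis set comes next: from B3LYP-D3(BJ)/def2-SVP to PBE0-D3(BJ)/def2-SVP//B3LYP-D3(BJ)/def2-SVP the barrier, counted from the separated molecules, falls by 3.5 kcal/mol; both barriers are in electronic energy in the gas phase. The third comparison changes functional and basis set at once: from B3LYP-D3(BJ)/def2-SVP to ωB97X-D/def2-TZVP//B3LYP-D3(BJ)/def2-SVP the barrier, counted from the separated molecules, rises by 5.0 kcal/mol; both barriers are in electronic energy in the gas phase.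

Where does the step lead? The calculation arrives at a -5.8 kcal/mol reaction energy between the separate, relaxed molecules of the two sides, in electronic energy at ωB97M-V/def2-TZVP//B3LYP-D3(BJ)/def2-SVP in the gas phase. The blind forecast of -7.0 kcal/mol for the reaction energy in electronic energy between the separate, relaxed molecules of the two sides at ωB97M-V/def2-TZVP//B3LYP-D3(BJ)/def2-SVP in the gas phase proved 1.2 kcal/mol too low, which counts as a hit. The path itself has a 1.9 kcal/mol reaction energy between the minima at the two ends of the path, in electronic energy at ωB97M-V/def2-TZVP//B3LYP-D3(BJ)/def2-SVP in the gas phase. The geometry's own level gives a 7.8 kcal/mol reaction energy between the minima at the two ends of the path, in electronic energy at B3LYP-D3(BJ)/def2-SVP in the gas phase.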